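An isoquinoline carries on its carbocyclic ring a sulfonyl group, and the sulfur of that group is bonded to a nitrogen of a diazepane ring in `[CH2:3]1CN([C@H](C)C[CH2:4][N:5]1[C:2](=[O:1])CN)S(=O)(=O)c1cccc2cncc(C)c21`, case A; a methyl group stands on the ring carbon beside the sulfonyl nitrogen, and the other ring nitrogen, N5, bears an aminoacetyl group through C2. In `c1c(C(F)(F)F)cc(CN2[C@H]([CH2:7][N:12]([C:6](=[O:10])[c:9]3[c:11](C)nc(s3)-c3ccccc3)[CH2:8]C2=O)CCc2ccccc2)cc1`, case B, a thiazole with a methyl group at C11 and a phenyl group on the carbon between its nitrogen and sulfur is joined through C9 to the carbonyl carbon C6, and C6 is bonded to N12 of a piperazinone ring, which also carries a phenylethyl group and a benzyl group with a trifluoromethyl substituent. Behind the energies and structures stands OrbMol v2, which is a neural network potential. Each carbonyl carbon sits on a ring nitrogen flanked by ring methylene carbons, C3 and C4 in case A, C8 and C7 in case B. Each shows a rotation around the carbon-nitrogen bond of a tertiary amide. The partners at the carbonyl carbon part company: C2 holds an aminomethyl group, whereas C6 holds the aromatic carbon C9. These molecules differ in more than the groups next to the axis. Case A comes first. At the start C3 of case A stands on the side of O1, and at the end C4 does. C2-N5 of case A moves from 1.36 Å through 1.43 Å at the saddle to 1.36 Å. The zero is the starting form, with gas-phase electronic energy. The energy profile holds a barrier of 19.3 kcal/mol for case A. One starting conformer of each molecule was followed. The end of case A lies at 0.9 kcal/mol against the start, which counts as level. The potential was built to copy ωB97M-V/def2-TZVPD. Case B follows. The side of O10 of case B is held by C8 at the start and by C7 at the end. At the start the dihedral angle O10-C6-N12-C8 of case B is about -5°, at the transition state 66°, at the end about 145°. At the start the torsion angle O10-C6-N12-C7 of case B is about -150°, at the saddle point -58°, at the end about 0°. At the saddle point C8 and C7 of case B straddle the carbonyl plane and lean toward O10. C6-N12 of case B goes from 1.38 Å at the start to 1.44 Å at the saddle and to 1.38 Å at the end. The total of the bond angles around N12 of case B reads about 335° at the saddle point, against 352° at the start and 352° at the end. C6-O10 of case B goes from 1.22 Å at the start to 1.21 Å at the saddle point and to 1.22 Å at the end. C9-C6 of case B turns as well on the way, and at the start the twist about C9-C6 (zero when flat) of case B is about 50°, at the transition state about 0°, at the end about 40°. At the saddle point C6-C9 of case B comes to 1.45 Å; it is 1.49 Å at the start and 1.48 Å at the end. This profile contains a barrier of 13.3 kcal/mol for case B and 11.3 kcal/mol for the reverse step of case B. A single saddle point was located per molecule, and more may exist. The second minimum of case B sits 2.0 kcal/mol above the first. Which axis asks for the taller climb, the one with aminomethyl or the one with thiazole at its carbonyl? From case B to case A the barrier goes up by 6.0 kcal/mol.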